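The forecaster could see the structures of the reaction and the list of bonds that change, and it could see no number of the calculation. The reaction as drawn is `CC(C)(C)O[C@@:8](Oc1ccccc1)([N@@H+:5](CC(=O)O)Cc1ncnc2c1ncn2[C@@H]1O[C@H](CO)[C@@H](O)[C@H]1O)[O-:6].c1cc[nH:10][c:9](=[O:7])c1>>C(O)(=O)C[N:5]([C@:8]([OH:6])(Oc1ccccc1)OC(C)(C)C)Cc1ncnc2c1ncn2[C@H]1[C@H](O)[C@@H]([C@H](O1)CO)O.c1c[n:10][c:9](cc1)[OH:7]`. On the left stands the substrate, in which C8 bears a tert-butoxy oxygen, a phenoxy oxygen, the negatively charged O6 and the positively charged N5. N5 carries H5, a methylene group bearing a carboxylic acid, and a second methylene group bearing a purine ring with its sugar. Beside it stands the pyridone, with H10 on the ring atom N10 and O7 doubly bonded to C9. In the products the former H10 sits on O6, the former H5 sits on O7, and both formal charges of the substrate are gone. Read across the arrow, the pyridone gives H10 from N10 to O6 and receives H5 from N5 on O7. Two bonds form, O6-H10 and H5-O7, and two break, N5-H5 and N10-H10. The step is a proton relay through 2-pyridone which converts a zwitterionic tetrahedral adduct into the neutral one.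

The forecaster reasoned that an ammonium and an oxyanion on one carbon would be very poorly stabilised in the gas phase. It reasoned that the oxyanion should be strongly basic. It argued that the positive N5 should be a strong acid toward the oxygen of the pyridone. It argued that neutralising these charges should release energy and that this gain should outweigh the supposed cost of the hydroxypyridine form, which it mistook for the less favoured one; in the gas phase the free hydroxypyridine is slightly more stable than the pyridone. The forecaster judged that the phenoxy and tert-butoxy oxygens would soften the oxyanion only slightly. It concluded that the transition state should come early. Zero-point and thermal corrections were expected to shrink the barrier further. The forecaster expected H10 to move before H5 because it judged the oxyanion the strongest driving force. It pictured H10 near the midpoint between N10 and O6 and slightly closer to O6. It expected O6-H10 to be a little shorter than N10-H10 at the saddle.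

How high does the barrier lie? The origin of both energies and geometries is OrbMol v2, which is a neural network potential. Throughout, the measure is gas-phase free energy (298 K, 1 atm, low modes treated after Grimme), from the reactant-side minimum; at the reactant end the molecules lie together as one complex. The calculation arrives at a barrier of 2.8 kcal/mol. The blind forecast of 3.0 kcal/mol for the barrier turned out 0.2 kcal/mol too high. For the step as drawn there is a reaction energy that comes to -2.2 kcal/mol between the two end minima, with the products together as one complex. The barrier counts from a single arrangement and conformer of the partners, and a lower one is not ruled out.

Now the geometry. The reactant has N5-H5 at 1.05 Å in the path's first minimum and N10-H10 measuring 1.04 Å in the path's first minimum. The products have an O6-H10 separation of 0.99 Å at the product end of the path and H5-O7 measuring 0.98 Å in the path's last minimum. GFN2-xTB gave the bond orders, of Wiberg's kind. Around H5, the saddle point shows N5-H5 with a bond order of 0.36 in the transition state beside H5-O7 with a bond order of 0.51. Around H10, the same structure has N10-H10 with a bond order of 0.60 beside O6-H10 with a bond order of 0.28. Among the heavy atoms, the computed structure has C8-O6 with a bond order of 1.18, N5-C8 with a bond order of 0.83 and O7-C9 with a bond order of 1.30. Of the two nitrogen-hydrogen bonds, N10-H10 at the saddle, 1.15 Å, is shorter than N5-H5, 1.35 Å. The blind forecast of 1.29 Å for N10-H10 in the transition state turned out 0.14 Å too long. Of the two oxygen-hydrogen bonds, H5-O7 in the transition structure, 1.16 Å, is shorter than O6-H10, 1.36 Å. The blind forecast of 1.20 Å for O6-H10 at the saddle point turned out 0.16 Å too short. The guess that H10 would move before H5 did not hold: at the saddle H5 is further along, and H10 is still closer to N10. The potential approximates ωB97M-V with def2-TZVPD. To agree with DFT on like steps, the energy of the saddle point was lowered by three tenths of a kcal/mol.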